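The bonds that have to be made in `C[C:9]1=[CH:8]C[CH:2]=[CH:5]1.CC(=O)OC[CH:4]=[O:6]>>CC(=O)OC[C@H:4]1[C@H:8]2C[C@H:2]([CH:5]=[C:9]2C)[O:6]1` are C8-C4 and C2-O6. C8-C9 drops to a single bond, C5-C2 drops to a single bond, C4-O6 drops to a single bond, and C9-C5 rises to a double bond. The methyl group stands on C9, and the acetoxymethyl group stands on C4. The step drawn here, read from left to right, is a hetero-Diels-Alder reaction of a diene with a heterodienophile. At the transition state the reacting atoms form a ring of six atoms, and its shape is exo.

A sceptic stops here and asks what a quoted barrier refers to. How high is the saddle point? Above which starting point? In which kind of energy, at which level, in which medium? Each answer has to be pinned down before the next number means anything.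

The terms come first: what follows is electronic energy at ωB97M-V/def2-TZVP on geometries from B3LYP-D3(BJ)/def2-SVP in the gas phase, with each barrier counted from the separated molecules, wherever nothing else is named. On those terms the step faces an 18.1 kcal/mol barrier above the separated molecules, in electronic energy at ωB97M-V/def2-TZVP//B3LYP-D3(BJ)/def2-SVP in the gas phase.

Does that number depend on the zero? The two partners also form a complex at the reactant end of the path, and that minimum is a starting point of its own. The same saddle point then carries a 23.2 kcal/mol barrier above the complex of the two partners, in electronic energy at ωB97M-V/def2-TZVP//B3LYP-D3(BJ)/def2-SVP in the gas phase. How far apart do the two zeros lie at the level that made the geometries? Counted from the complex of the two partners the barrier in electronic energy at B3LYP-D3(BJ)/def2-SVP in the gas phase is 7.5 kcal/mol higher than counted from the separated molecules. Keep basis-set superposition in mind: with a double-zeta basis, partners that sit close use each other's basis functions, so the complex and the saddle point both come out a few kcal/mol too low relative to the separated molecules.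

Next comes the level, a separate question from the zero. What does the barrier do when the structures stay fixed and only the method changes? Level after level on the same structures (the saddle point and the minima on both sides, from B3LYP-D3(BJ)/def2-SVP), the barrier in electronic energy above the separated molecules in the gas phase reads 14.2 kcal/mol at B3LYP-D3(BJ)/def2-SVP, 15.8 kcal/mol at M06-2X/6-31G(d), 14.0 kcal/mol at PBE0-D3(BJ)/def2-TZVP, 19.5 kcal/mol at ωB97X-D/def2-TZVP and 18.1 kcal/mol at ωB97M-V/def2-TZVP. How far do three of these levels stand from the one that made the geometries? First, set against B3LYP-D3(BJ)/def2-SVP, M06-2X/6-31G(d)//B3LYP-D3(BJ)/def2-SVP raises the barrier, counted from the separated molecules, by 1.6 kcal/mol; both barriers are in electronic energy in the gas phase. Second, set against B3LYP-D3(BJ)/def2-SVP, PBE0-D3(BJ)/def2-TZVP//B3LYP-D3(BJ)/def2-SVP moves the barrier, counted from the separated molecules, by 0.2 kcal/mol: the two values count as about the same; both barriers are in electronic energy in the gas phase. Third, set against B3LYP-D3(BJ)/def2-SVP, ωB97X-D/def2-TZVP//B3LYP-D3(BJ)/def2-SVP raises the barrier, counted from the separated molecules, by 5.3 kcal/mol; both barriers are in electronic energy in the gas phase.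

One assumption is left untested: the gas phase. What happens to the count when a continuum medium surrounds the molecules? Four settings answer that. To begin, the barrier, counted from the separated molecules, moves by 0.6 kcal/mol on the way from the gas phase into a conductor-like polarizable continuum model of acetonitrile, at B3LYP-D3(BJ)/def2-SVP, in electronic energy: the two values count as about the same. With the other model of that medium, the barrier, counted from the separated molecules, rises by 1.9 kcal/mol on the way from the gas phase into the SMD (solvation model based on density) continuum model of acetonitrile, at B3LYP-D3(BJ)/def2-SVP, in electronic energy. In the second medium, the barrier, counted from the separated molecules, moves by 0.3 kcal/mol on the way from the gas phase into a conductor-like polarizable continuum model of toluene, at B3LYP-D3(BJ)/def2-SVP, in electronic energy: the two values count as about the same. With its other model, the barrier, counted from the separated molecules, rises by 1.6 kcal/mol on the way from the gas phase into the SMD (solvation model based on density) continuum model of toluene, at B3LYP-D3(BJ)/def2-SVP, in electronic energy.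

One thing is still open: where does the step lead once it has passed the saddle point? The step has a -5.1 kcal/mol reaction energy between the minima at the two ends of the path, in electronic energy at B3LYP-D3(BJ)/def2-SVP in the gas phase. The same step shows a -9.2 kcal/mol reaction energy between the minima at the two ends of the path, in electronic energy at ωB97M-V/def2-TZVP//B3LYP-D3(BJ)/def2-SVP in the gas phase.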